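I start from the drawing: `CC(C)(C)[N:4]=[N+:7]=[N-:5].CC(=O)[C:1]#[CH:8]>>CC(=O)[c:1]1[n:4](C(C)(C)C)[n:7][n:5][cH:8]1`.

The forecaster reasoned that the acetyl group would lower the empty orbital of the alkyne. It reasoned that the azide would then attack through its terminal nitrogen N5, probably mistaking N5 for the nucleophilic end, which in an azide is the substituted nitrogen, here N4. The most electrophilic alkyne carbon should be the terminal C8, beta to the carbonyl. The forecaster thus mistook N5-C8 for the electronically favoured pairing, which is N4 with C8, and concluded that N5-C8 would be the more advanced bond at the transition state. N4-C1 should trail it. The tert-butyl group on N4 should stand close to the acetyl group on C1 and should stretch N4-C1 further. The forecaster pictured both forming bonds as still long, with N4-C1 the longer of the two.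

Next came the height of the climb. The linear azide would have to bend and the alkyne would have to distort, and both should cost energy. The acetyl group should win part of that cost back, while the tert-butyl group should add a little to it. The forecaster judged the barrier from that balance.

Last came the position of the saddle point. The forecaster expected a strongly exothermic step, since two new bonds would replace pi bonds and a new ring would appear. It concluded that the transition state would be early.

That is the forecast. Now I pin down what is drawn.

As drawn, from left to right, this step is a 1,3-dipolar cycloaddition of an azide to an alkyne.

Partner A is `CC(C)(C)[N:4]=[N+:7]=[N-:5]`, which bears N4, N5 and N7, and partner B is `[CH:8]#[C:1]C(C)=O`, which bears C1 and C8. The tert-butyl group stands on N4. The acetyl group stands on C1, and C8 carries a hydrogen. N7 stands between N4 and N5. The two new bonds are N4-C1 and N5-C8. The ring drawn in the product has five atoms.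

I commit to an order of questions: distances, then bond orders, then energies.

I begin with the terminal atoms of each partner. The calculation places N5-C8 at 2.01 Å at the transition state. The forecast of 2.20 Å for N5-C8 came out 0.19 Å too long.

Now the substituted atoms. The saddle point has N4-C1 at 2.27 Å. The forecast of 2.40 Å for N4-C1 came out 0.13 Å too long, which counts as a hit.

I want a yardstick for those two distances. The finished ring has N4-C1 at 1.38 Å at the product end of the path and N5-C8 at 1.35 Å.

Distances alone will not tell me how far the bonds have come. I need a second measure: bond orders are Wiberg bond orders in the IAO basis and charges are IAO charges, at B3LYP-D3(BJ)/def2-SVP. For the new bonds I read a bond order of 0.39 for N5-C8 at the transition state and a bond order of 0.25 for N4-C1. The old bonds count as well, and the same structure carries a bond order of 2.06 for N7-N5 and a bond order of 2.45 for C1-C8. One figure gathers the new bonds: the two forming bonds have made 24% of their change in bond order on average. The blind forecast that the transition state would be early holds: the saddle point is early. I also note the shape of the path: along the path the bonds change in one stage.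

Energies are next, and I fix their terms: the level is ωB97M-V/def2-TZVP//B3LYP-D3(BJ)/def2-SVP in the gas phase, the energies are given in electronic energy and a barrier is counted from the separated molecules, unless something else is named.

What do the frontier orbitals say? The gap from the HOMO of partner B to the LUMO of partner A at B3LYP-D3(BJ)/def2-SVP, 6.7 eV, is larger than the gap from the HOMO of partner A to the LUMO of partner B at B3LYP-D3(BJ)/def2-SVP, 5.1 eV. Does charge pass between the partners at the saddle point? Partner A has given up 0.06 e of charge at the transition state, and partner B has taken up 0.06 e of charge at the transition state.

Now the whole step. The two sides of the drawing differ by a -75.7 kcal/mol reaction energy in electronic energy between the separate, relaxed molecules of the two sides at ωB97M-V/def2-TZVP//B3LYP-D3(BJ)/def2-SVP in the gas phase.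

Where does the cost of the climb sit? I split it into its parts. The 19.3 kcal/mol of electronic energy to distort partner A, the 8.6 kcal/mol of electronic energy to distort partner B and the electronic interaction energy of -18.9 kcal/mol between them add up to the barrier of 9.0 kcal/mol in electronic energy above the separated molecules at B3LYP-D3(BJ)/def2-SVP in the gas phase.

One figure remains, and I go back to my stated terms for it. The calculation delivers a barrier that comes to 15.6 kcal/mol in electronic energy above the separated molecules at ωB97M-V/def2-TZVP//B3LYP-D3(BJ)/def2-SVP in the gas phase. The blind forecast of 19.0 kcal/mol for the barrier in electronic energy above the separated molecules at ωB97M-V/def2-TZVP//B3LYP-D3(BJ)/def2-SVP in the gas phase came out 3.4 kcal/mol too high.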